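The furan `CC(=O)N[c:1]1o[cH:9][cH:8][cH:6]1` carries the acetamido group on C1, a ring carbon next to the ring oxygen. C9, on the other side of that oxygen, bears hydrogen. The partner in the fluoro member is the aldehyde `FC[CH:3]=[O:2]`, with C3 as its carbonyl carbon and O2 as its oxygen. Next to C3 stands a methylene carbon, and that carbon holds the fluorine. The partner in the 2-furyl member is `c1coc(C[CH:3]=[O:2])c1`, with the same methylene carbon next to C3 and a 2-furyl ring in place of the fluorine. Fluorine and the 2-furyl ring both hang on the carbon next to C3, an atom that gains a bond. The furan is the same in both.

The whole change for the fluoro member, as drawn: `CC(=O)N[c:1]1o[cH:9][cH:8][cH:6]1.FC[CH:3]=[O:2]>>CC(=O)N[C@:1]12O[C@H:9]([CH:8]=[CH:6]1)[O:2][C@@H:3]2CF`. Two bonds form, C1-C3 and C9-O2. C3-O2 drops to a single bond. Inside the old furan ring, C1-C6 and C8-C9 drop to single bonds, and C6-C8 rises to a double bond.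

The forecaster reasoned that the fluorine would pull electron density out of the carbonyl and strengthen its interaction with the furan. The forecaster thought that the furylmethyl arm would do nothing of the kind for the carbonyl. The forecaster expected the fluoro member to have the lower barrier, and it also guessed how wide the gap would be.

The level is ωB97M-V/def2-TZVP//B3LYP-D3(BJ)/def2-SVP in the gas phase, the energies are given in electronic energy and a barrier is counted from the separated molecules, unless something else is named. On the order of the two barriers, the blind forecast that the fluoro member would have the lower barrier does not hold: the barrier in electronic energy above the separated molecules at ωB97M-V/def2-TZVP//B3LYP-D3(BJ)/def2-SVP in the gas phase for the 2-furyl member, 18.3 kcal/mol, is lower than that for the fluoro member, 19.6 kcal/mol. The blind forecast of 2.0 kcal/mol for the gap by which the fluoro member would lie below the other, both barriers taken in electronic energy above the separated molecules at ωB97M-V/def2-TZVP//B3LYP-D3(BJ)/def2-SVP in the gas phase, came out 3.3 kcal/mol too large. Going from the 2-furyl member to the fluoro member, the barrier in electronic energy above the separated molecules at ωB97M-V/def2-TZVP//B3LYP-D3(BJ)/def2-SVP in the gas phase of the fluoro member lies 1.3 kcal/mol above that of the 2-furyl member.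

Now the transition states, one member at a time. The bond orders are of Wiberg's kind, in the IAO basis and the charges are IAO charges, at B3LYP-D3(BJ)/def2-SVP. The varied group stands next to C3. The bond to look at is therefore C1-C3, and then its partner C9-O2. At the transition state of the fluoro member, C1-C3 is further along than C9-O2, and C1-C3 is further along than C9-O2 at the transition state of the 2-furyl member. Setting the two members side by side, the two members are about the same in the share of its change in bond order that C1-C3 has made, the share of its change in bond order that C9-O2 has made, the charge on C1, the charge on C9, the charge on C3 and the charge on O2, all at the transition state. For the place on the path, the transition state is central in both members.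

The step ends in `CC(=O)N[C@]12C=C[C@H](O[C@@H]1CF)O2` for the fluoro member and in `CC(=O)N[C@@]12C=C[C@@H](O[C@H]1Cc1ccco1)O2` for the 2-furyl member. At that end of the path, the reaction energy in electronic energy between the separate, relaxed molecules of the two sides at ωB97M-V/def2-TZVP//B3LYP-D3(BJ)/def2-SVP in the gas phase for the 2-furyl member, -3.4 kcal/mol, is lower than that for the fluoro member, -2.1 kcal/mol.

Back on the barriers, the barrier in electronic energy above the separated molecules at B3LYP-D3(BJ)/def2-SVP in the gas phase for the 2-furyl member, 17.2 kcal/mol, and that for the fluoro member, 18.0 kcal/mol, are about the same.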